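What has to happen to the bonds in `N#[C:9]/[C:1](=[CH:7]/N)[NH2:2]>>N#[C:9][CH:7](N)[C-:1]=[NH2+:2]`, and how high is the barrier of this step?

The bond to be made is C7-C9, and the bond to be broken is C1-C9. The steps of its class are taken from two public data sets and computed anew: those in which the same pattern of bonds between the same elements forms, breaks and changes in order.

Now look at the reactant. It is a neutral molecule built on a carbon-carbon double bond between C1 and C7. C1 carries three things: the double bond to C7, the cyano group through its carbon C9, and the amino nitrogen N2 with its two hydrogens. C7 carries the double bond, one hydrogen and a second amino group, unlabelled. The cyano group keeps its triple bond to its nitrogen, and this whole group passes from C1 to the neighbouring atom C7.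

Two other bonds change in order, and the drawn structures show both. C1-C7 drops to a single bond. C1-N2 rises to a double bond. Every hydrogen stays on its atom: one on C7, two on N2 and two on the unlabelled amino group. At the saddle point C1, C7 and C9 form a three-membered ring, and C1-N2 lies outside it.

In the product, C7 bears the cyano group beside its hydrogen and its amino group. C1 is left with two neighbours, C7 and N2, and a formal negative charge, and N2 has a formal positive charge.

Gas phase, electronic energies, barriers from the minimum at the reactant end of the path; the geometries come from B3LYP-D3(BJ)/def2-SVP. At B3LYP/def2-SVP this step's barrier is 67.2 kcal/mol, at B3LYP-D3(BJ)/def2-SVP 67.2 kcal/mol: a move by 0.0 kcal/mol. Its class, 116 steps computed alike, has a median of -0.1 kcal/mol for that change, with eight of ten from -0.6 kcal/mol to +0.3 kcal/mol: this step lies inside that span. The class's median move, -0.1 kcal/mol, is small: what counts on a next step of this class computed alike is the allowance: the barrier at B3LYP/def2-SVP with the median added came within 0.5 kcal/mol of the barrier at B3LYP-D3(BJ)/def2-SVP in eight of ten or more of these steps. For this step the sum is 67.1 kcal/mol and the barrier at B3LYP-D3(BJ)/def2-SVP 67.2 kcal/mol: 0.1 kcal/mol apart, within the allowance; with nothing added the two barriers lie 0.0 kcal/mol apart; this step is one of the 116 steps counted.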